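`FC(F)(F)[C:9]#[CH:8].Cl[B:2](Cl)[Cl:5]>>FC(F)(F)/[C:9](=[CH:8]/[B:2](Cl)Cl)[Cl:5]`

`FC(F)(F)c1ccc([C:9]#[CH:8])cc1.Cl[B:2](Cl)[Cl:5]>>FC(F)(F)c1ccc(/[C:9](=[CH:8]/[B:2](Cl)Cl)[Cl:5])cc1`

As drawn, from left to right, either reaction is a haloboration of an alkyne, boron and the halogen adding to one side over four centres.

The single change between the two structures lies on C9 of the alkyne: the trifluoromethyl member carries a trifluoromethyl group there, and the 4-(trifluoromethyl)phenyl member carries a benzene ring, joined to C9 through one ring carbon, with a trifluoromethyl group at the para position of that ring. In both members the organic reactant is a terminal alkyne, in which C8 bears the hydrogen and C9 bears the group. The other reactant, the same in both reactions, is boron trichloride, whose boron atom B2 holds three chlorine atoms, one of them Cl5. Two bonds form, C8-B2 and C9-Cl5, and one breaks, B2-Cl5. C8-C9, a triple bond in the alkyne, is drawn as a double bond in the product. The changed group therefore stands directly on a reacting atom, C9, which gains a bond to Cl5; the bond from C9 to the group is drawn alike on both sides. In the 4-(trifluoromethyl)phenyl member, the trifluoromethyl group itself stands further off, across the ring. Each product is a chlorinated alkene: C8 bears the hydrogen and a dichloroboryl group, and C9 bears Cl5 and the member's group, with B2 and Cl5 drawn cis across the double bond.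

For either member a barrier is the height above the separated molecules; electronic energy and the gas phase apply to every barrier here; one set of geometries, from B3LYP-D3(BJ)/def2-SVP, serves both levels; a gap is called only where it is larger than 1.0 kcal/mol.

At M06-2X/def2-TZVP the calculation gives 26.3 kcal/mol for the trifluoromethyl member and 17.4 kcal/mol for the 4-(trifluoromethyl)phenyl member: the 4-(trifluoromethyl)phenyl member has the lower barrier, by 8.9 kcal/mol.

At ωB97M-V/def2-TZVP one finds a barrier of 24.1 kcal/mol for the trifluoromethyl member and of 13.7 kcal/mol for the 4-(trifluoromethyl)phenyl member: the 4-(trifluoromethyl)phenyl member has the lower barrier, by 10.4 kcal/mol.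

The barriers move by -2.2 kcal/mol for the trifluoromethyl member and by -3.7 kcal/mol for the 4-(trifluoromethyl)phenyl member between M06-2X/def2-TZVP and ωB97M-V/def2-TZVP: the gap (the 4-(trifluoromethyl)phenyl member's barrier less the trifluoromethyl member's) goes from -8.9 kcal/mol to -10.4 kcal/mol and so moves by 1.5 kcal/mol.

Over 35 counted pairs, made of 39 reactions of this class, a barrier's move has a median size of 2.4 kcal/mol, a gap's move one of 0.4 kcal/mol, and eight of ten gaps move by no more than 0.6 kcal/mol; 29 of the pairs have a gap that is called at M06-2X/def2-TZVP: at ωB97M-V/def2-TZVP the order is kept in 28 of these, turned round in none and too close to call in 1; the count takes in this pair too.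

Turning to a further pair of the class, the gap at M06-2X/def2-TZVP carries over to ωB97M-V/def2-TZVP as it is, within 0.6 kcal/mol in eight cases of ten; the barriers themselves move at least twice as far: 2.4 kcal/mol in the median against 0.4 kcal/mol; the 0.6 kcal/mol comes from the spread of the gaps' moves and says nothing of the error of either level.

Worked on this pair: a move of 1.5 kcal/mol, beyond the allowance of 0.6 kcal/mol; the pair's order holds: the 4-(trifluoromethyl)phenyl member has the lower barrier at M06-2X/def2-TZVP and at ωB97M-V/def2-TZVP.

How often such an estimate holds was counted on some computed cases of the class; for further cases it may hold less often.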